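Look at the two partners before any energy. In `O=[C:8]=[CH:4]F`, C4 carries a fluorine and a hydrogen and is double-bonded to C8, and C8 has a second double bond, to its oxygen. In `COC[CH:1]=[O:2]`, an aldehyde, C1 is double-bonded to O2 and carries a hydrogen and a methoxymethyl group. So the fluorine and the methoxymethyl group sit right on the carbons that have to join.

Reading across to `COC[C@H:1]1[O:2][C:8](=O)[C@@H:4]1F`, two bonds form, C4-C1 and C8-O2. C4-C8 drops to a single bond, and C1-O2 drops to a single bond as well. The product is a lactone with four ring atoms, with the fluorine on C4 and the methoxymethyl group on C1.

What I want from the calculation is the barrier to this one step, with its level attached. The saddle point and the minima on both sides were optimised at B3LYP-D3(BJ)/def2-SVP. The levels M06-2X/6-311+G(d,p) and ωB97X-D/def2-SVP are single points on those geometries. How high is the barrier at each level? How much energy lies between the two sides? And how far apart do the levels put these numbers?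

Unless something else is named, an energy here is an electronic energy at B3LYP-D3(BJ)/def2-SVP in the gas phase, and a barrier is counted from the separated molecules. For the climb to the saddle point, the calculation gives a barrier of 7.4 kcal/mol in electronic energy above the separated molecules at B3LYP-D3(BJ)/def2-SVP in the gas phase. The next single point comes to a barrier of 12.3 kcal/mol in electronic energy above the separated molecules at M06-2X/6-311+G(d,p)//B3LYP-D3(BJ)/def2-SVP in the gas phase. The remaining one comes to a barrier of 10.8 kcal/mol in electronic energy above the separated molecules at ωB97X-D/def2-SVP//B3LYP-D3(BJ)/def2-SVP in the gas phase.

Now the two ends of the step, the starting materials and the lactone. Here the calculation opens with a reaction energy of -46.7 kcal/mol in electronic energy between the separate, relaxed molecules of the two sides at B3LYP-D3(BJ)/def2-SVP in the gas phase. The next single point has a reaction energy of -46.8 kcal/mol in electronic energy between the separate, relaxed molecules of the two sides at M06-2X/6-311+G(d,p)//B3LYP-D3(BJ)/def2-SVP in the gas phase. The remaining one has a reaction energy of -52.2 kcal/mol in electronic energy between the separate, relaxed molecules of the two sides at ωB97X-D/def2-SVP//B3LYP-D3(BJ)/def2-SVP in the gas phase.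

That leaves the barrier figures side by side, each taken against the level where the geometry was found. In the same order as before, set against B3LYP-D3(BJ)/def2-SVP, M06-2X/6-311+G(d,p)//B3LYP-D3(BJ)/def2-SVP raises the barrier, counted from the separated molecules, by 4.8 kcal/mol, both in electronic energy in the gas phase. For the remaining single point, set against B3LYP-D3(BJ)/def2-SVP, ωB97X-D/def2-SVP//B3LYP-D3(BJ)/def2-SVP raises the barrier, counted from the separated molecules, by 3.4 kcal/mol, both in electronic energy in the gas phase.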